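Start with what hangs on the reacting atoms in `CC(=O)/[CH:4]=[N+:9](/C)[O-:5].FC(F)(F)[CH:7]=[CH2:3]>>CC(=O)[C@@H:4]1[N:9](C)[O:5][CH2:3][C@@H:7]1C(F)(F)F`. The left-hand partner is a nitrone. C4 carries one hydrogen and an acetyl group, so a ketone carbonyl stands right next to a carbon that has to make a new bond. C4 is double-bonded to N9, and N9 carries a methyl group and O5. As drawn, N9 bears a formal plus charge and O5 a formal minus charge. The other partner is an alkene with two different ends. C7 carries one hydrogen and the trifluoromethyl group, and C3 is a methylene end.

Now read the ends off the product as drawn. C4 ends up bonded to C7, and O5 ends up bonded to C3, so the carbon with the acetyl group is bonded to the carbon with the trifluoromethyl group, and the oxygen is bonded to the methylene carbon. Two bonds form, C4-C7 and O5-C3. C4-N9 drops to a single bond, and C7-C3 drops to a single bond. No hydrogen moves, and the acetyl group, the methyl group and the trifluoromethyl group stay on the atoms that carried them. The product is a saturated ring of five atoms with nitrogen and oxygen side by side, and it bears no formal charge. C4 and C7 are stereocentres in the product as drawn. The two partners reach it in one step, through an exo transition state in which the acetyl carbonyl is s-trans to the C4-N9 double bond and the reacting atoms form a ring of five atoms.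

How high is that pass? No structure was relaxed in a solvent: each number there rests on single points at the gas-phase geometries and is set against the gas phase; energies are electronic, at B3LYP-D3(BJ)/def2-SVP, the barrier counted from the complex of the two partners; 0.5 kcal/mol or less counts as about the same. The calculation finds a barrier of 16.7 kcal/mol in the gas phase for this step. With the conductor-like model, acetonitrile lowers the barrier by 0.5 kcal/mol; toluene lowers it by 0.2 kcal/mol: both count as about the same as in the gas phase. With SMD, acetonitrile lowers the barrier by 0.8 kcal/mol; toluene leaves it unchanged to the tenth of a kcal/mol: the second counts as about the same as in the gas phase. For each solvent the two continuum models, the conductor-like one and SMD, give barriers within 0.5 kcal/mol of each other. By charge is meant the IAO charge. The labelled atoms are C4, N9 and O5 of the nitrone and C7 and C3 of the alkene, and at them C4-C7 and O5-C3 form, and C4-N9 and C7-C3 drop to single bonds. The labelled atoms bear 0.28 e less charge, whatever its sign, at the transition state than at the reactant end of the path. In every 100 steps computed alike whose labelled atoms bear over 0.10 e less charge, signs aside, at the transition state, acetonitrile in the conductor-like model lowers the barrier in 31, raises it in 33 and leaves it about the same in 36: this step belongs to the 36 with about the same barrier; in SMD acetonitrile lowers this step's barrier.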